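Question: in `CO/[CH:5]=[CH:4]\[CH:1]=[CH2:9].N#C[C:6]#[CH:2]>>CO[C@@H:5]1[CH:4]=[CH:1][CH2:9][CH:2]=[C:6]1C#N`, which bonds are new on the product side, which are gone, and what reaction energy belongs to the step?

The diene `[CH2:9]=[CH:1]/[CH:4]=[CH:5]\OC` carries a methoxy group on its end atom C5, and its other end, C9, is a methylene carbon. The methoxy group and C1 stand cis across the C4-C5 double bond as drawn. The alkyne `[CH:2]#[C:6]C#N` carries a cyano group on C6, and its other carbon, C2, bears one hydrogen. The step drawn here, read from left to right, is a Diels-Alder reaction with an alkyne as the dienophile.

The product `CO[C@@H:5]1[CH:4]=[CH:1][CH2:9][CH:2]=[C:6]1C#N` is one molecule with a carbocycle of six atoms, running C5, C4, C1, C9, C2, C6 round the ring. The two new bonds are C5-C6 and C9-C2. The new C5-C6 bond joins the methoxy-bearing carbon to the cyano-bearing carbon, and the new C9-C2 bond joins the methylene end to the hydrogen-bearing alkyne carbon. The C4-C5 double bond drops to a single bond, and the C9-C1 double bond drops to a single bond. C1-C4 rises to a double bond. C2-C6, a triple bond in the alkyne, is a double bond in the product. C5 is a stereocentre in the product as drawn; the two reactants have none.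

Each reaction energy is the difference between the separate, relaxed molecules of the two sides: what the product side has, less what the reactant side has; in this class two molecules become one; a single level serves throughout, B3LYP-D3(BJ)/def2-SVP in the gas phase, for geometries and harmonic frequencies too; free energies are for ideal gases at 298.15 K, each species at 1 atm. This step's reaction energy is -62.0 kcal/mol in electronic energy and -44.7 kcal/mol in free energy: a correction of +17.3 kcal/mol. +13.9 kcal/mol is the entropy term by itself: two freely moving molecules have become one, which trades translation and rotation for vibration; beside the entropy term stands +3.4 kcal/mol of zero-point energy and thermal enthalpy. Over 22,021 computed steps of every class in which two molecules become one (up to 28 non-hydrogen atoms), around a median of +18.1 kcal/mol, four in five of the corrections lie from +16.1 kcal/mol to +19.7 kcal/mol; without a class to go by, the estimate is the electronic reaction energy plus 18.1 kcal/mol, give or take 2.0 kcal/mol. The margin is too narrow for some kinds of joining, though, whose correction is only about 15 kcal/mol. Within the class, over 121 counted steps, the correction has its median at +16.6 kcal/mol; +15.6 kcal/mol to +19.0 kcal/mol holds four of five; this step lies inside that range. On a further step of the class the estimate of the reaction energy in free energy is its electronic reaction energy plus 16.6 kcal/mol, give or take 2.4 kcal/mol, that range's farthest reach from its median; the two margins come from how far the corrections scatter; the error of the level itself is in neither. Worked on this step, the rule by the count of molecules gives -43.9 kcal/mol; computed: -44.7 kcal/mol; 0.8 kcal/mol apart, inside the count's margin of 2.0 kcal/mol. With the class's median instead, -62.0 kcal/mol plus 16.6 kcal/mol makes -45.4 kcal/mol, 0.7 kcal/mol away from the computed -44.7 kcal/mol, inside the class's margin of 2.4 kcal/mol; here the class's rule comes nearer.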